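Question: for the rearrangement `C[C@H:1]([O:3][CH:5]=[CH2:8])[CH:9]=[CH2:7]>>C/[CH:1]=[CH:9]/[CH2:7][CH2:8][CH:5]=[O:3]` through a boat-shaped ring of six reacting atoms, where does the transition state lie, how high is it, and in what sequence do the two main bonds change?

Start with the drawn reactant, `C[C@H:1]([O:3][CH:5]=[CH2:8])[CH:9]=[CH2:7]`. C1 carries a methyl group, a hydrogen, the oxygen O3 and the vinyl carbon C9. C9 is doubly bonded to the methylene end C7. On the other side of O3 stands C5, doubly bonded to the methylene end C8. The chain C7, C9, C1, O3, C5, C8 has six members, so joining its two ends closes a ring of six atoms. In the product `C/[CH:1]=[CH:9]/[CH2:7][CH2:8][CH:5]=[O:3]` that has happened. C8-C7 forms. O3-C1 breaks. C5-O3 rises to a double bond, and C1-C9 rises to a double bond. C8-C5 drops to a single bond, and C9-C7 drops to a single bond. The only substituent on the reacting atoms is the methyl group on C1.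

What would one expect from this alone? The forecaster reasoned that the methyl group should stabilise positive character developing on the carbon that parts from oxygen. It reasoned that oxygen and methyl should give the step a dissociative character, so the breaking was expected to run ahead of the making. The forecaster held that both changes should still belong to one passage over a single saddle point, with no hidden intermediate expected. The forecaster argued that trading a carbon-oxygen single bond and a carbon-carbon pi bond for a carbonyl group and a carbon-carbon single bond should release much energy, so the transition state should come early. For the height, the forecaster assumed a chair value for an unactivated open-chain ether and expected the boat shape to add a penalty on top of it.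

Now the path itself. Two conventions apply throughout: the level is B3LYP-D3(BJ)/def2-SVP in the gas phase and the energies are given in electronic energy, unless something else is named; a barrier is counted from the minimum at the reactant end of the path; the bond orders are of Wiberg's kind, in the IAO basis.

Look at the two ends of the chain and at the bond from C1 to oxygen where the stretch opens: 1% into the stretch of the path in which the bonds change, the electronic energy at B3LYP-D3(BJ)/def2-SVP in the gas phase stands at 14.6 kcal/mol above the minimum at the reactant end of the path; C8-C7 is 2.81 Å long (bond order 0.03), O3-C1 is 1.51 Å long (0.84).

Next, look at the same two bonds at the top of the profile: 42% into that stretch the energy stands at 29.1 kcal/mol; C8-C7 is 2.45 Å long (bond order 0.28), O3-C1 is 2.01 Å long (0.35). Where does the saddle point stand? The transition state comes at 42% of the stretch of the path in which the bonds change.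

How is that position to be judged? On the place of the transition state, the blind forecast that the transition state would be early does not hold: judged by how far the bond changes have come, the transition state is central.

Which of the two bonds is further along there? The bond orders say that at the transition state, C8-C7 is less advanced than O3-C1. The midpoints of the two changes can be located as well: O3-C1 is half changed at 34% of the stretch of the path in which the bonds change, and C8-C7 is half changed at 59% of that stretch. On the sequence, the blind forecast that O3-C1 would change before C8-C7 along the path holds: along the path C8-C7 lags behind O3-C1. On the number of stages, the forecast that the path would run in one stage holds: along the path the bonds change in one stage.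

That leaves the height. The calculation gives a 29.1 kcal/mol barrier in electronic energy above the minimum at the reactant end of the path at B3LYP-D3(BJ)/def2-SVP in the gas phase. On the same geometries, the second method gives a 35.8 kcal/mol barrier in electronic energy above the minimum at the reactant end of the path at ωB97M-V/def2-TZVP//B3LYP-D3(BJ)/def2-SVP in the gas phase. As for the estimate made from the structures, the blind forecast of 33.0 kcal/mol for the barrier in electronic energy above the minimum at the reactant end of the path at B3LYP-D3(BJ)/def2-SVP in the gas phase came out 3.9 kcal/mol too high.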